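`C[C@@H:7]1[CH:1]=[C:4](C(=O)C(F)(F)F)[CH2:2][N:6]=[N:9]1`

As drawn, C7 carries a methyl group and one hydrogen, and it is bound to N9 and to C1. C4 carries a carbonyl group whose carbon also bears a trifluoromethyl group; besides the methyl group, this is the one substituent on the ring. C1 carries one hydrogen, and C2 is a methylene carbon bound to C4 and to N6. The reactant is `C[C@@H]1C=C(C(=O)C(F)(F)F)CN=N1`, and with its labels it reads `C[C@@H:7]1[CH:1]=[C:4](C(=O)C(F)(F)F)[CH2:2][N:6]=[N:9]1`. Its ring is six-membered, made of four carbons and two adjacent nitrogens, and it holds one carbon-carbon double bond and one nitrogen-nitrogen double bond. Going round the ring, the atoms run C7, C1, C4, C2, N6, N9 and back to C7. C7 is the one stereogenic centre of the molecule. The whole step is `C[C@@H:7]1[CH:1]=[C:4](C(=O)C(F)(F)F)[CH2:2][N:6]=[N:9]1>>C/[CH:7]=[CH:1]/[C:4](C(=O)C(F)(F)F)=[CH2:2].[N:6]#[N:9]`. C7-N9 and C2-N6 break, and the ring opens into two molecules. N6-N9 rises to a triple bond. In the same step, C7-C1 rises to a double bond, C4-C2 rises to a double bond, and C1-C4 drops to a single bond. These drawings fix the two ends of the change and leave the path between them unshown. One product is dinitrogen, `N#N`, which holds the two ring nitrogens and nothing else. The other is the diene `[CH2:2]=[C:4](/[CH:1]=[CH:7]/C)C(=O)C(F)(F)F`, an open chain running C7, C1, C4, C2. The methyl group stays on C7, now a terminal carbon of the diene, and C7 is no longer a stereogenic centre. The stereochemistry now drawn is the (E) form of the double bond between C7 and C1, with the methyl group and C4 on opposite sides. The carbonyl group with its trifluoromethyl group stays on C4, now an inner carbon of the diene. C2 ends as the unsubstituted methylene end of the chain, beside that carbonyl-bearing carbon.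

This reaction's class has a card, which rests on 36 reactions of our own computing; each is, as drawn, a retro-Diels-Alder loss of dinitrogen from a 3,6-dihydropyridazine to a diene, and has a path that joins its two ends; all of them are computed here along the path that forms the new stereogenic double bond in the (E) form, start from a 3,6-dihydropyridazine with groups beside nitrogen and on the double bond, and vary in the group on a double-bond carbon of 3,6-dihydropyridazine, with a fixed methyl group on the saturated ring carbon on the far side of the double bond. At ωB97M-V/def2-TZVP//B3LYP-D3(BJ)/def2-SVP in the gas phase, all energies are electronic; a barrier counts from the minimum at the reactant end of the path. The card's barriers have a median of 12.3 kcal/mol; eight of ten lie between 11.6 kcal/mol and 12.9 kcal/mol. As an estimate for a member left out, the median of the others has a mean absolute error of 0.5 kcal/mol; for 97% of the members it lies within two kcal/mol. Made without this reaction, the estimate is 12.3 kcal/mol. Computed for this reaction itself, the barrier is 11.6 kcal/mol. Against the card's middle eight tenths this barrier lies at the span's lower edge. At 0.7 kcal/mol too high, the estimate's miss is about as large as the card's mean error of 0.5 kcal/mol. At the saddle point, for C7-N9 eight of ten of the card's reactions have 1.84 Å to 1.90 Å, the card estimates 1.87 Å, and the calculation gives 1.98 Å; for C2-N6 eight of ten of the card's reactions have 1.74 Å to 1.81 Å, the card estimates 1.78 Å, and the calculation gives 1.67 Å. As judged by how far its bonds have changed, the saddle point is early.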